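Begin at the reactant end of the path, before any bond has started to change. The reaction as drawn is `O=c1o[cH:8][cH:1][cH:7][cH:5]1.C[C:6](C)=[CH:2]C#N>>C[C:6]1(C)[C@H:5]2C(=O)O[C@H:8]([CH:1]=[CH:7]2)[C@@H:2]1C#N`. As drawn, from left to right, this step is a Diels-Alder reaction of a 2-pyrone with an alkene.

On the left stand two molecules. The pyrone is a ring of five carbons and one oxygen, with a carbonyl group on a carbon next to that oxygen. Walk round the ring from the ring oxygen and the atoms come in the order C8, C1, C7, C5, then the carbonyl carbon, which closes back onto the oxygen. C5, C7, C1 and C8 are the four carbons of the diene, and each carries one hydrogen. The two ends of that diene have different neighbours: C8 is bonded to the ring oxygen, and C5 is bonded to the carbonyl carbon. The alkene is an open chain. Its double bond is C6-C2. C6 carries two methyl groups and no hydrogen; C2 carries one hydrogen and a cyano group.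

Now follow the labels across the arrow. C6 ends up on C5 and C2 ends up on C8, which puts the carbon with the two methyl groups next to the carbonyl side of the ring and the carbon with the cyano group next to the ring-oxygen side. C5-C6 is a new bond. C8-C2 is a new bond. Those two bonds form, and no bond breaks as drawn. In the same step C6-C2 drops to a single bond, C5-C7 drops to a single bond and C1-C8 drops to a single bond, while C7-C1 rises to a double bond.

The product is a bicyclic lactone. C5 and C8 are its bridgehead carbons, and three bridges join them: one runs through C7 and C1, one through the carbonyl carbon and the ring oxygen, and one through C6 and C2. The ester group of the pyrone stays in the product, attached to C5 at its carbonyl carbon and to C8 at its oxygen. C6 holds both methyl groups and is bonded to C5 and C2. C2 keeps its hydrogen and its cyano group and is bonded to C8. As drawn, the product has three stereocentres, at C5, C8 and C2.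

How far a bond has come means the share that it has made of its change in Wiberg bond order between the path's two ends; energies are electronic, at B3LYP-D3(BJ)/def2-SVP, in the gas phase, counted from the complex of the two partners. 29.5 kcal/mol is the barrier, -6.5 kcal/mol the reaction energy. The saddle point has C5-C6 at 2.23 Å (bond order 0.38) and C8-C2 at 2.16 Å (bond order 0.40). There the two forming bonds have come 42% of their way on the mean; in its class, 32 steps computed alike, the median is 40% and eight of ten lie between 37% and 42%: this step lies at the upper edge of that span, within a point of its end. These steps split at their median reaction energy, -13.6 kcal/mol: the more downhill half has its saddle points at a median of 40%, the other half at 42%: in this class the bonds have come less far at the saddle points of the more downhill steps; this step is of the less downhill half. Beside two other classes computed alike, from the most downhill on, each with its median reaction energy and the median of how far the bonds have come at its saddle points: 229 steps of the kind a diimide reduction of an alkene: -71.4 kcal/mol, 21%; this step's own class, 32 steps: -13.6 kcal/mol, 40%; 482 steps of the kind a retro-hetero-Diels-Alder loss of carbon dioxide from a 3,6-dihydro-2-pyranone to a diene: -0.4 kcal/mol, 53%. On a next step of this step's class allow for 3 points to either side of the class's median: eight of ten or more of its steps lie within that; less far the more downhill that next step is. For steps of this kind the more reliable ωB97M-V/def2-TZVP puts the reaction energy about 7 kcal/mol lower than B3LYP-D3(BJ)/def2-SVP does, which would make it about -14 kcal/mol for this step. At ωB97M-V/def2-TZVP the median reaction energy for this step's class would be about -21 kcal/mol in place of -13.6 kcal/mol.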